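`C/[N:6]=[CH:2]/[O:1][CH:3]=O>>C[N:6]([CH:2]=[O:1])[CH:3]=O`

`C/[N:6]=[CH:2]/[O:1][C:3](=O)c1ccc(C(F)(F)F)cc1>>C[N:6]([CH:2]=[O:1])[C:3](=O)c1ccc(C(F)(F)F)cc1`

The two reactions shown share their class: either one, taken from left to right as drawn, is a Mumm rearrangement.

The two reactions differ in one group, the one on C3: the hydrogen member has a hydrogen atom there, the 4-(trifluoromethyl)phenyl member a 4-(trifluoromethyl)phenyl ring. The left-hand side of each reaction is a single molecule in which a methyl group sits on N6, N6 is double-bonded to C2, C2 is singly bonded to O1, and O1 is bonded to C3, a carbonyl carbon. The right-hand side is again a single molecule, built from the same atoms: N6 is bonded to three carbons, the methyl carbon, C2 and C3, and C2 and C3 are both carbonyl carbons. In both members N6-C3 forms and O1-C3 breaks, while C2-O1 rises to a double bond and C2-N6 drops to a single bond. On each side the changed group sits directly on C3, an atom whose bonds change. C3 links that group to O1 on the left-hand side and to N6 on the right-hand side. In the 4-(trifluoromethyl)phenyl member a ring carbon is the atom bonded to C3, and the trifluoromethyl group stands para to that ring carbon, further off from the atoms whose bonds change.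

What is compared throughout is the reaction energy at B3LYP-D3(BJ)/def2-SVP in the gas phase; lower means further towards the negative; at 1.0 kcal/mol or less apart, two reaction energies are too close to call; the structures of reactants and products were optimised once, at B3LYP-D3(BJ)/def2-SVP, and their harmonic frequencies come from that level too; both reaction energies are defined alike: the difference between the reactant and the product, each at its lowest located minimum, with the left-hand side subtracted; in the free energies the temperature is 298.15 K and each molecule is an ideal gas at 1 atm.

The hydrogen member's reaction energy in electronic energy amounts to -23.0 kcal/mol, the 4-(trifluoromethyl)phenyl member's to -19.2 kcal/mol: a difference of 3.8 kcal/mol, and the hydrogen member lies lower.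

Taken in free energy, the reaction energy is -22.0 kcal/mol in the hydrogen member's case and -17.8 kcal/mol in the 4-(trifluoromethyl)phenyl member's, so that the hydrogen member lies 4.2 kcal/mol lower.

On paper, the 4-(trifluoromethyl)phenyl member's reaction forwards and the hydrogen member's backwards add up to an exchange, whose energy is the 4-(trifluoromethyl)phenyl member's reaction energy less the hydrogen member's.

The step from electronic energy to free energy changes the reaction energy of the hydrogen member by +1.0 kcal/mol and that of the 4-(trifluoromethyl)phenyl member by +1.4 kcal/mol; the difference was +3.8 kcal/mol and becomes +4.2 kcal/mol: a change of 0.4 kcal/mol.

For 136 pairs from 109 reactions of the class, the median sizes are 1.6 kcal/mol for the shift of a reaction energy and 0.6 kcal/mol for the change of a difference; in eight pairs out of ten the change stays at 1.0 kcal/mol or less; ranking is possible in electronic energy for 96 pairs: in free energy the ranking comes out the same in 91, opposite in none, too close to call in 5; this pair is part of that count.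

On a further pair from this class, estimate the difference in free energy by the one in electronic energy; eight times out of ten the two lie within 1.0 kcal/mol; of the 96 ranked pairs the ranking survives in 91; the 0.6 kcal/mol of a difference compares with 1.6 kcal/mol for a reaction energy on its own: at least double; whether the harmonic treatment is right in itself, these counts do not say.

This pair: a change of 0.4 kcal/mol in the difference, within the 1.0 kcal/mol that covers eight pairs in ten; in electronic energy as in free energy, the lower reaction energy belongs to the hydrogen member.

How often such an estimate holds was counted on some computed cases of the class; for further cases it may hold less often.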